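Which groups sit on the reacting atoms can be seen from the drawing itself: `CC(=O)c1ccc(/[N:4]=[C:5](\C)[N-:3][N+:6]#[C:8]C)cc1>>CC(=O)c1ccc(-[n:4]2[c:8](C)[n:6][n:3][c:5]2C)cc1`.

The step drawn here, read from left to right, is a ring closure of an N-imidoyl nitrile imine to a 4H-1,2,4-triazole.

What does the reactant carry along its reacting atoms? It holds an open chain of five atoms: N4, C5, N3, N6 and C8. N4 bears a phenyl ring, and that ring carries an acetyl group para to N4. C5 bears a methyl group, and C8 bears another methyl group.

How are these atoms bonded as drawn? N4 is doubly bonded to C5, C5 is singly bonded to N3, N3 is singly bonded to N6, and N6 is triply bonded to C8. N3 carries a formal negative charge and N6 a formal positive charge. The nitrile imine part is N3, N6 and C8; the imidoyl part is C5 and N4.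

Which bond is new? One bond forms: C8-N4 joins the two ends of the chain.

Which drawn bonds change with it? C5-N4 drops to a single bond. N3-C5 rises to a double bond. C8-N6, triple in the reactant, drops to a double bond.

What is new in the product? It has a five-membered ring of three nitrogen and two carbon atoms, and the formal charges are gone. N4 now bears the phenyl ring, C5 and C8, and it stands in the ring between the two methyl-bearing carbons.

B3LYP-D3(BJ)/def2-SVP, gas phase, for energies, geometries and harmonic frequencies alike; in this class one molecule passes through the saddle point, and both barriers count from the reactant at its lowest located minimum.

No vibration is ever at rest; what all of them keep at absolute zero is the zero-point energy, and its change enters the barrier.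

-0.5 kcal/mol: that is the correction of this step, whose barrier is 5.4 kcal/mol in electronic energy and 4.9 kcal/mol with zero-point energy.

The class is counted over 33 steps: their median correction is -0.5 kcal/mol, and four in five of them fall between -0.7 kcal/mol and -0.4 kcal/mol; the step told here lies inside that range.

With 0.5 kcal/mol taken off, the electronic barrier met the barrier with zero-point energy within 0.2 kcal/mol in at least four of five counted steps; the same serves for a further step of the class.

Here: 5.4 kcal/mol less 0.5 kcal/mol leaves 4.9 kcal/mol, against 4.9 kcal/mol computed: 0.0 kcal/mol apart, inside the margin.

How often such an estimate holds was counted on some computed cases of the class; for further cases it may hold less often.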